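`CC(C)(C)/[CH:4]=[O+:8]/[BH3-:5]`

A tert-butyl group sits on carbon C4, which also carries one hydrogen and a double bond to oxygen O8; O8 is bonded to boron B5, and B5 carries three hydrogens. The step as drawn is `CC(C)(C)/[CH:4]=[O+:8]/[BH3-:5]>>CC(C)(C)[CH2:4][O:8][BH2:5]`. The step drawn here, read from left to right, is a hydride shift from boron to carbon in the Lewis adduct of a borane and a carbonyl compound.

The reactant, `CC(C)(C)/[CH:4]=[O+:8]/[BH3-:5]`, is a neutral molecule with two formal charges: a positive one on O8 and a negative one on B5. The quaternary carbon of the tert-butyl group is bonded directly to C4, and its three methyl groups are bonded to that carbon; none of these atoms appears among the bonds that change. B5 and the tert-butyl group are drawn on opposite sides of the C4-O8 double bond. H5 is one of the three hydrogens on B5, and the other two remain on boron. C4 and B5 share no bond in the reactant, and O8 stands between them. Four atoms take part: C4, O8, B5 and H5. The B5-H5 bond breaks, and H5-C4 forms as a new bond in the same step. The C4-O8 double bond drops to a single bond. O8 and B5 are joined by a single line on both sides of the arrow. Neither structure contains a ring, and the two are isomers, with the same atoms connected differently. The product, `CC(C)(C)[CH2:4][O:8][BH2:5]`, carries no formal charges: C4 now bears two hydrogens and the tert-butyl group, O8 bears two single bonds, one to C4 and one to B5, and B5 bears two hydrogens.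

In this class one molecule passes through the saddle point; level, geometries and harmonic frequencies: B3LYP-D3(BJ)/def2-SVP, gas phase; both barriers count from the reactant at its lowest located minimum. Vibrations keep half a quantum each even at absolute zero: the zero-point energy; its change on the way to the saddle point goes into the barrier. A correction of -0.9 kcal/mol leads from 15.3 kcal/mol in electronic energy to 14.4 kcal/mol with zero-point energy. In the 177 reactions counted for this class the median correction is -0.9 kcal/mol, four in five from -1.2 kcal/mol to -0.7 kcal/mol. What to try on a further reaction of the class: take off 0.9 kcal/mol, allow a margin of 0.3 kcal/mol; at least four cases in five stayed inside that. 15.3 kcal/mol less 0.9 kcal/mol leaves 14.4 kcal/mol; computed: 14.4 kcal/mol; the gap, 0.0 kcal/mol, lies inside the margin.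

How often such an estimate holds was counted on some computed cases of the class; for further cases it may hold less often.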